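I start with the ring as drawn in `C[C@H:8]1[CH2:6][NH:4][C@@H:9]1N`. It has four members: C8, C6, N4 and C9. C8 carries a methyl group. C9 carries an amino group and sits next to the ring nitrogen N4. C6 is a plain methylene between C8 and N4.

Now the products, `C/[CH:8]=[CH:9]/N` and `[NH:4]=[CH2:6]`. I look up where each labelled atom ends. C8 and C9 stay joined and end up in the alkene, with the methyl group and the amino group at its two ends. C6 and N4 stay joined and leave as the imine. So the ring splits into two fragments. C8-C6 breaks. C9-N4 breaks. C9-C8 rises to a double bond. C6-N4 rises to a double bond.

At the saddle point the reacting atoms form a ring of four atoms. I commit to that picture and move to the energies.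

I fix my convention before any number: unless something else is named, an energy here is an electronic energy at B3LYP-D3(BJ)/def2-SVP in the gas phase, and a barrier is counted from the minimum at the reactant end of the path. The saddle point and the minima on both sides were optimised at B3LYP-D3(BJ)/def2-SVP. Every other level is a single point on those structures.

What is open? How does the barrier differ when the dispersion term is left out? How does it differ at ωB97M-V/def2-TZVP? How high is it at each of the three levels?

I take the shifts and begin with the dispersion term: at B3LYP-D3(BJ)/def2-SVP, in electronic energy, the D3(BJ) dispersion term moves the barrier, counted from the minimum at the reactant end of the path, by 0.2 kcal/mol, which counts as about the same. Then the other level: set against B3LYP-D3(BJ)/def2-SVP, ωB97M-V/def2-TZVP//B3LYP-D3(BJ)/def2-SVP raises the barrier, counted from the minimum at the reactant end of the path, by 2.1 kcal/mol, both in electronic energy in the gas phase.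

Now the barriers themselves, in that order of levels. For the geometry's own level the calculation finds a barrier of 63.3 kcal/mol in electronic energy above the minimum at the reactant end of the path at B3LYP-D3(BJ)/def2-SVP in the gas phase. With the dispersion term left out, the single points yield a barrier of 63.5 kcal/mol in electronic energy above the minimum at the reactant end of the path at B3LYP/def2-SVP//B3LYP-D3(BJ)/def2-SVP in the gas phase. The remaining single points come to a barrier of 65.4 kcal/mol in electronic energy above the minimum at the reactant end of the path at ωB97M-V/def2-TZVP//B3LYP-D3(BJ)/def2-SVP in the gas phase.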